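In `c1(c(cc([C@@H]2[C@H](c3ccc(OC)c([c:2]3)N(C(=O)OC(C)(C)C)C[CH:8]=[CH2:5])C2)cc1OC)OC)OC>>c1(OC)cc([C@H]2C[C@H]2c2[c:2]3[CH2:5][CH:8]CN(c3c(cc2)OC)C(=O)OC(C)(C)C)cc(c1OC)OC` one bond has to be made, C5-C2, and none is drawn as broken. C5-C8, a double bond in the reactant, turns into a single bond in the product. C2 is a carbon of a benzene ring and bears the unpaired electron of the reactant; its two ring neighbours carry the nitrogen atom and a cyclopropane ring. The cyclopropane joins this ring to a trimethoxyphenyl ring, and the nitrogen-bearing carbon has a methoxy-bearing carbon as its other neighbour. C5 is the terminal methylene carbon of the allyl group. C8, the inner alkene carbon, is joined through a methylene group to the nitrogen, which also carries a tert-butoxycarbonyl group. In the product the unpaired electron stands on C8. As drawn, the step is a closure of a six-membered ring by an aryl radical on an allyl group.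

What are the lengths of C5-C2 and C5-C8 in the transition structure, and how do they compare with those in the two drawn structures? The alkene unit of the reactant has C5-C8 measuring 1.32 Å in the path's first minimum. Between the two drawn structures stands the saddle point. Its geometry has C5-C2 at 2.35 Å in the transition state and C5-C8 measuring 1.34 Å in the transition structure. The ring-closed structure has a C5-C2 length of 1.51 Å in the path's last minimum and C5-C8 measuring 1.49 Å at the path's end.

How large is the barrier, and where does the step end? For the energies, the scale is gas-phase electronic energy, from the path's first minimum. The origin of both geometries and energies is OrbMol v2, which is a neural network potential. The ring closure requires a 3.5 kcal/mol barrier. The step as a whole has a -39.3 kcal/mol reaction energy from start to end of the path. The barrier rests on one starting conformer. The potential imitates ωB97M-V in def2-TZVPD.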